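`[H]/N=[C-:8]/[CH:9]=[CH:7]\[N+:3](=[CH2:1])[CH3:5]`

Start at the left of the drawing: a nitrogen bearing one hydrogen is double-bonded to C8, and C8 carries the formal minus charge and is bonded to C9. At the other end of the chain stands N3, with the formal plus charge, and on it sit a methyl group, C5, and a methylene end, C1, joined to N3 by a double bond. The reaction as drawn is `[H]/N=[C-:8]/[CH:9]=[CH:7]\[N+:3](=[CH2:1])[CH3:5]>>[H]/N=[C:8](/[CH:9]=[CH:7]\[N:3]=[CH2:1])[CH3:5]`. In this step a carbon-carbon bond forms and a carbon-nitrogen bond breaks; the steps of its class, steps that start from one molecule, taken from a public data set and computed anew, all share this pattern of bonds between the same elements. The sorting looks at the changing bonds and at which of them share an atom, at nothing beyond in the molecule; the members hold up to 10 non-hydrogen atoms. The reactant is an open chain, neutral overall, with its plus and minus on two atoms three bonds apart. Between them lie C9 and C7, each with one hydrogen, joined by a double bond, and the drawing puts C8 and N3 on the same side of it. C8 has no hydrogen of its own. C5 has three hydrogens, and N3 is its one neighbour other than those. The methyl carbon C5 is the atom that changes partner: the C5-N3 bond breaks and the new C5-C8 bond forms, in the same step. In the product C8 bears the methyl group, C9 and the doubly bonded nitrogen, and it is uncharged; N3, also uncharged, bears C7 and the methylene end C1, which gives an open chain with two imine groups.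

The two barriers are taken from the minimum at the reactant end of the path; one level serves throughout, B3LYP-D3(BJ)/def2-SVP in the gas phase, for geometries and harmonic frequencies too; in this class one molecule passes through the saddle point. A barrier with zero-point energy is the electronic barrier plus the change in the energy that vibrations retain at absolute zero. This step has an electronic barrier of 38.6 kcal/mol; with zero-point energy it stands at 36.3 kcal/mol: a correction of -2.3 kcal/mol. The class is counted over 135 steps: their median correction is -1.7 kcal/mol, and four in five of them fall between -2.8 kcal/mol and -1.0 kcal/mol; the step told here lies inside that range. To estimate a further step of this class, take 1.7 kcal/mol off its electronic barrier and expect to be within 1.1 kcal/mol, as for at least four in five counted steps. On this step the rule predicts 36.9 kcal/mol, the calculation finds 36.3 kcal/mol, 0.6 kcal/mol away, inside the margin.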